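Which groups sit on the reacting atoms? The reaction is `C/[CH:2]=[CH:4]/[CH:7]=[CH:3]/CO.FC(F)[CH:1]=[O:5]>>C[C@H:2]1[CH:4]=[CH:7][C@@H:3](CO)[C@H:1](C(F)F)[O:5]1`. C2 bears a methyl group and C3 bears a hydroxymethyl group, and these two carbons end the chain C2, C4, C7, C3. C1 bears a difluoromethyl group and a double bond to O5.

Which bonds change? C3-C1 forms and C2-O5 forms, and a six-membered ring closes. C1-O5, C3-C7 and C4-C2 each drop to a single bond, and C7-C4 rises to a double bond. The step drawn here, read from left to right, is a hetero-Diels-Alder reaction of a diene with a heterodienophile. At the transition state the reacting atoms form a ring of six atoms, and the arrangement is exo.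

What would the structures lead one to expect? The forecaster reasoned that the difluoromethyl group would make the carbonyl an eager electrophile. It reasoned that the alkyl-substituted diene should be mildly rich in electrons. The forecaster expected some cost from the substituents on both diene ends, but that the activation of the carbonyl should offset it. The forecaster reasoned that the loss of the strong carbonyl pi bond would hold back the energy released. It thought the fluorinated substituent would weaken that bond slightly, and that this should help.

How high is the climb? Unless something else is named, barriers are counted from the separated molecules and given in electronic energy, in the gas phase, at ωB97M-V/def2-TZVP//B3LYP-D3(BJ)/def2-SVP. The calculation finds a barrier of 19.9 kcal/mol at ωB97M-V/def2-TZVP//B3LYP-D3(BJ)/def2-SVP in the gas phase, in electronic energy, above the separated molecules. The blind forecast of 22.0 kcal/mol for the barrier in electronic energy above the separated molecules at ωB97M-V/def2-TZVP//B3LYP-D3(BJ)/def2-SVP in the gas phase was 2.1 kcal/mol too high.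

What does the kind of energy do to that figure? Zero-point energy brings a barrier of 21.9 kcal/mol at ωB97M-V/def2-TZVP//B3LYP-D3(BJ)/def2-SVP in the gas phase, in electronic energy with zero-point energy, above the separated molecules. Enthalpy comes out as a barrier of 21.0 kcal/mol at ωB97M-V/def2-TZVP//B3LYP-D3(BJ)/def2-SVP in the gas phase, in enthalpy, above the separated molecules. Free energy gives a barrier of 35.8 kcal/mol at ωB97M-V/def2-TZVP//B3LYP-D3(BJ)/def2-SVP in the gas phase, in free energy (harmonic, 1 atm), above the separated molecules. The low modes after Grimme bring a barrier of 36.2 kcal/mol at ωB97M-V/def2-TZVP//B3LYP-D3(BJ)/def2-SVP in the gas phase, in free energy (low modes after Grimme, 1 atm), above the separated molecules.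

Which standard state applies? For a dissolved species the standard state of a free energy is a concentration of a mole per litre in place of a pressure of an atmosphere. The harmonic treatment then yields a barrier of 33.9 kcal/mol at ωB97M-V/def2-TZVP//B3LYP-D3(BJ)/def2-SVP in the gas phase, in free energy (harmonic, 1 M), above the separated molecules. The low modes after Grimme then yield a barrier of 34.3 kcal/mol at ωB97M-V/def2-TZVP//B3LYP-D3(BJ)/def2-SVP in the gas phase, in free energy (low modes after Grimme, 1 M), above the separated molecules.

From where is the climb counted? Counting from the complex of the two partners, the calculation has a barrier of 21.8 kcal/mol at ωB97M-V/def2-TZVP//B3LYP-D3(BJ)/def2-SVP in the gas phase, in electronic energy, above the complex of the two partners. The complex also serves as the zero for a barrier of 25.3 kcal/mol at ωB97M-V/def2-TZVP//B3LYP-D3(BJ)/def2-SVP in the gas phase, in free energy (low modes after Grimme, 1 M), above the complex of the two partners. The distance between the two zeros has a figure of its own. Counted from the complex of the two partners the barrier in electronic energy at B3LYP-D3(BJ)/def2-SVP in the gas phase is 4.6 kcal/mol higher than counted from the separated molecules. Keep basis-set superposition in mind: with a double-zeta basis, partners that sit close use each other's basis functions, so the complex and the saddle point both come out a few kcal/mol too low relative to the separated molecules.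

Where does the step lead? The path shows a -26.9 kcal/mol reaction energy at B3LYP-D3(BJ)/def2-SVP in the gas phase, in electronic energy, between the minima at the two ends of the path. The path also has a -30.3 kcal/mol reaction energy at ωB97M-V/def2-TZVP//B3LYP-D3(BJ)/def2-SVP in the gas phase, in electronic energy, between the minima at the two ends of the path. The step has a -34.6 kcal/mol reaction energy at ωB97M-V/def2-TZVP//B3LYP-D3(BJ)/def2-SVP in the gas phase, in electronic energy, between the separate, relaxed molecules of the two sides. The blind forecast of -20.0 kcal/mol for the reaction energy in electronic energy between the separate, relaxed molecules of the two sides at ωB97M-V/def2-TZVP//B3LYP-D3(BJ)/def2-SVP in the gas phase was 14.6 kcal/mol too high.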